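`CS[C@H]1C[C@@H:1]2[N:4]=[N:5][C@H:8]1[CH:7]=[N:6]2>>CS[C@H]1C[CH:1]=[N:6][CH:7]=[CH:8]1.[N:5]#[N:4]`

`C1C[C@H:1]2[N:4]=[N:5][C@@H:8]1[CH:7]=[N:6]2>>C1C[CH:1]=[N:6][CH:7]=[CH:8]1.[N:5]#[N:4]`

Each of the two reactions drawn here, read from left to right, is a retro-Diels-Alder loss of dinitrogen from the bridged adduct of an azine and an alkene or allene.

The single change between the two structures: the methylthio member has a methylthio group on one ring carbon, and the hydrogen member has a hydrogen there. Each reactant is a bicycle whose two bridgehead carbons are tied by three bridges of two atoms each, and each of its rings has six members. In both members the bridgeheads are C1 and C8. One bridge is N4 and N5, joined by a double bond. Another is N6 and C7, also joined by a double bond. The third is two unlabelled carbons: a methylene bonded to C1, and the carbon bearing the changed group, bonded to C8. The group therefore sits next to C8, on a carbon that neither gains nor loses a bond. In both reactions C8-N5 and N4-C1 break. N6-C7 drops to a single bond, C8-C7 rises to a double bond and C1-N6 rises to a double bond. N5-N4 leaves as the triple bond of dinitrogen. The other product is a six-membered ring with one nitrogen and two double bonds, and the methylthio member's ring keeps its methylthio group.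

Both members' barriers are counted from the reactant at its lowest located minimum; all barriers here are electronic energies from one level, B3LYP-D3(BJ)/def2-SVP; one set of geometries, from the gas phase, serves both media; gaps of 1.0 kcal/mol or less are left uncalled. The methylthio member's barrier stands at 6.5 kcal/mol and the hydrogen member's at 7.7 kcal/mol in the gas phase; the gap is 1.2 kcal/mol, and the lower barrier is the methylthio member's. In a conductor-like polarizable continuum model of toluene the calculation gives 7.5 kcal/mol for the methylthio member and 8.8 kcal/mol for the hydrogen member: the two lie 1.3 kcal/mol apart, and the methylthio member has the lower barrier. From the gas phase to the conductor-like model of toluene the methylthio member's barrier moves by +1.0 kcal/mol and the hydrogen member's by +1.1 kcal/mol; taken as the hydrogen member's barrier less the methylthio member's, the gap is +1.2 kcal/mol in the gas phase and +1.3 kcal/mol in the conductor-like model of toluene, a move of 0.1 kcal/mol. Among 416 counted pairs that 385 reactions of the class form, a barrier's move has a median size of 1.0 kcal/mol, a gap's move one of 0.1 kcal/mol, and eight of ten gaps move by no more than 0.2 kcal/mol; the order that is called in the gas phase, in 71 pairs, stands in the conductor-like model of toluene in 58, is turned round in none and is too close to call in 13; this pair is one of those counted. For a further pair of this class, the gap in the conductor-like model of toluene is usually found within 0.2 kcal/mol of the gap in the gas phase; the barriers themselves move at least twice as far: 1.0 kcal/mol in the median against 0.1 kcal/mol; what is counted is what the change of medium does to a pair's gap, not the error of the continuum model. The gap of this pair moves by 0.1 kcal/mol, which lies within the 0.2 kcal/mol that covers eight cases of ten; the order of the two holds, with the methylthio member the lower in the gas phase as in the conductor-like model of toluene.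

How often such an estimate holds was counted on some computed cases of the class; for further cases it may hold less often.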